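The question is how high the barrier of the step `CC(=O)[C:3]#[N+:4][S-:6].C[C:2](c1c(F)c(F)c(F)c(F)c1F)=[O:1]>>CC(=O)[C:3]1=[N:4][S:6][C@:2](C)(c2c(F)c(F)c(F)c(F)c2F)[O:1]1` stands, and what that word means for one and the same saddle point.

Two bonds have to be made, C3-O1 and S6-C2, and neither side of the drawing shows a bond broken outright. O1-C2 drops to a single bond, and C3-N4 is drawn triple on the left and double on the right. On the left, N4 carries a formal positive charge and S6 a formal negative one, C3 bears the acetyl group, and C2 bears a methyl group and the pentafluorophenyl ring. On the right the formal charges are gone, and the two partners have become one five-membered ring.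

As drawn, from left to right, this step is a 1,3-dipolar cycloaddition of a nitrile sulfide to a carbonyl group.

This leaves three questions. How high is the saddle point? In which kind of energy is that height quoted? From which zero is it counted?

The setting, unless another is named: electronic energy, ωB97M-V/def2-TZVP//B3LYP-D3(BJ)/def2-SVP, the gas phase, with a barrier measured from the separated molecules.

The answer starts from the bare electronic energy, where the calculation finds a 4.3 kcal/mol barrier above the separated molecules, in electronic energy at ωB97M-V/def2-TZVP//B3LYP-D3(BJ)/def2-SVP in the gas phase. The next rung on the ladder of energies carries a 5.4 kcal/mol barrier above the separated molecules, in electronic energy with zero-point energy at ωB97M-V/def2-TZVP//B3LYP-D3(BJ)/def2-SVP in the gas phase. Enthalpy is the rung after that, with a 4.8 kcal/mol barrier above the separated molecules, in enthalpy at ωB97M-V/def2-TZVP//B3LYP-D3(BJ)/def2-SVP in the gas phase. Free energy comes next, and there the calculation has a 19.4 kcal/mol barrier above the separated molecules, in free energy (harmonic, 1 atm) at ωB97M-V/def2-TZVP//B3LYP-D3(BJ)/def2-SVP in the gas phase.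

The treatment of low modes after Grimme gives each vibration an entropy between that of a harmonic oscillator and that of a free rotor, closer to the rotor the softer the vibration, while zero-point energy and enthalpy stay harmonic. This treatment brings a 20.2 kcal/mol barrier above the separated molecules, in free energy (low modes after Grimme, 1 atm) at ωB97M-V/def2-TZVP//B3LYP-D3(BJ)/def2-SVP in the gas phase.

The standard state is the last thing on the ladder. With harmonic vibrations, the new standard state gives a 17.5 kcal/mol barrier above the separated molecules, in free energy (harmonic, 1 M) at ωB97M-V/def2-TZVP//B3LYP-D3(BJ)/def2-SVP in the gas phase. With the low modes after Grimme, it gives an 18.4 kcal/mol barrier above the separated molecules, in free energy (low modes after Grimme, 1 M) at ωB97M-V/def2-TZVP//B3LYP-D3(BJ)/def2-SVP in the gas phase.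

Two starting points lie open for the count. How far apart do they lie? Counted from the complex of the two partners the barrier in electronic energy at B3LYP-D3(BJ)/def2-SVP in the gas phase is 12.6 kcal/mol higher than counted from the separated molecules. One caution: in a basis of this size each partner borrows the other's basis functions once the two are close, which lowers the complex and the transition state by a few kcal/mol against the separated molecules (basis-set superposition).

Going back to the bottom rung of the ladder, the calculation places the saddle point at a 15.0 kcal/mol barrier above the complex of the two partners, in electronic energy at ωB97M-V/def2-TZVP//B3LYP-D3(BJ)/def2-SVP in the gas phase. At the top of the ladder stands an 18.4 kcal/mol barrier above the complex of the two partners, in free energy (harmonic, 1 M) at ωB97M-V/def2-TZVP//B3LYP-D3(BJ)/def2-SVP in the gas phase.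

What remains is where the step leads. The step has a reaction energy that comes to -26.4 kcal/mol between the minima at the two ends of the path, in electronic energy at ωB97M-V/def2-TZVP//B3LYP-D3(BJ)/def2-SVP in the gas phase. It also has a reaction energy that comes to -16.3 kcal/mol between the minima at the two ends of the path, in electronic energy at B3LYP-D3(BJ)/def2-SVP in the gas phase.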